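Start with the bonds that are made and broken in `CC[CH2:2][C:3]1([Se@@:5](C)=[O:4])CCCC1>>CC[CH:2]=[C:3]1CCCC1.C[Se:5][OH:4]`: H2-O4 forms, H2-C2 breaks, C3-Se5 breaks. Count them: one bond forms and two break. What happens between the two carbons that lose those partners? C2-C3 rises to a double bond. In the same step, Se5-O4 drops to a single bond.

Now read the left side with care. The reactant `CC[CH2:2][C:3]1([Se@@:5](C)=[O:4])CCCC1` has a five-membered carbon ring. One ring carbon, C3, carries the selenium atom Se5, and Se5 carries a methyl group and the oxygen O4. C2 belongs to the propyl chain on that same ring carbon, and it holds H2. What stands on the right? You have two molecules, the alkene `CC[CH:2]=[C:3]1CCCC1` and `C[Se:5][OH:4]`, where the former H2 sits on O4 and O4 sits on Se5.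

The step drawn here, read from left to right, is a selenoxide syn elimination.

So what do you want to know about this step? How high is the saddle point between these two sides? And when somebody says "the barrier", is that one number or several for one and the same saddle point? Let us fix the convention: what follows is electronic energy at ωB97M-V/def2-TZVP on geometries from B3LYP-D3(BJ)/def2-SVP in the gas phase, with each barrier counted from the reactant at its lowest located minimum, wherever nothing else is named. For this saddle point the calculation gives a 25.1 kcal/mol barrier above the reactant at its lowest located minimum, in electronic energy at ωB97M-V/def2-TZVP//B3LYP-D3(BJ)/def2-SVP in the gas phase.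

Now keep the structures and change the level. Level after level on the same structures (the saddle point and the minima on both sides, from B3LYP-D3(BJ)/def2-SVP), the barrier in electronic energy above the reactant at its lowest located minimum in the gas phase reads 16.7 kcal/mol at B3LYP-D3(BJ)/def2-SVP, 18.9 kcal/mol at B3LYP-D3(BJ)/def2-TZVP, 24.6 kcal/mol at M06-2X/def2-TZVP, 22.8 kcal/mol at ωB97X-D/def2-SVP and 25.1 kcal/mol at ωB97M-V/def2-TZVP.

How does each level stand against the level of the geometries themselves? Go through them one at a time. With B3LYP-D3(BJ)/def2-SVP as the reference, B3LYP-D3(BJ)/def2-TZVP//B3LYP-D3(BJ)/def2-SVP gives a barrier, counted from the reactant at its lowest located minimum, that is 2.2 kcal/mol higher, in electronic energy in the gas phase. Next, with B3LYP-D3(BJ)/def2-SVP as the reference, M06-2X/def2-TZVP//B3LYP-D3(BJ)/def2-SVP gives a barrier, counted from the reactant at its lowest located minimum, that is 7.9 kcal/mol higher, in electronic energy in the gas phase. Then, with B3LYP-D3(BJ)/def2-SVP as the reference, ωB97X-D/def2-SVP//B3LYP-D3(BJ)/def2-SVP gives a barrier, counted from the reactant at its lowest located minimum, that is 6.1 kcal/mol higher, in electronic energy in the gas phase.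

Where does the step lead, once the alkene and its partner stand on the right? The step ends at a -10.3 kcal/mol reaction energy between the minima at the two ends of the path, in electronic energy at B3LYP-D3(BJ)/def2-SVP in the gas phase. The step comes out at a -7.2 kcal/mol reaction energy between the minima at the two ends of the path, in electronic energy at ωB97M-V/def2-TZVP//B3LYP-D3(BJ)/def2-SVP in the gas phase.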